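`C[CH:9](C)[S:8][S@:3](c1cccc(Cl)c1)=[O:7]>>C[C:9](C)=[S:8].Clc1cccc([S:3][OH:7])c1`

`C[CH:9](C)[S:8][S@@:3](c1ccccc1Cl)=[O:7]>>C[C:9](C)=[S:8].Clc1ccccc1[S:3][OH:7]`

As drawn, from left to right, either reaction is a syn elimination of a thiosulfinate over five centres, giving a thiocarbonyl compound and a sulfenic acid.

The one change between the two structures is the place of the chlorine atom on the aryl ring: the 3-chlorophenyl member carries it on a ring carbon separated by one ring carbon from the carbon bonded to S3, and the 2-chlorophenyl member carries it on the ring carbon directly beside that carbon. In each reactant, S3 bears O7, drawn with a double bond, the chlorophenyl group and S8. S8 is bonded to C9, the carbon of an isopropyl group that holds H9 and two methyl groups. The reacting atoms H9, C9, S8, S3 and O7 form a ring of five atoms at the transition state. In both reactions one bond forms and two break: H9-O7 forms, and H9-C9 and S8-S3 break. C9-S8 rises to a double bond, and S3-O7 drops to a single bond. The changed group stands on S3, an atom that loses a bond, and its chlorine atom lies outside the reacting atoms. Both reactions give the same thiocarbonyl compound, in which C9 is double-bonded to S8 and keeps its two methyl groups. The second product of each is a sulfenic acid, in which S3 joins the chlorophenyl ring to O7 and O7 carries the former H9.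

The kind of energy and the medium stay the same throughout: electronic energy, in the gas phase; both members' barriers are counted from the reactant at its lowest located minimum; no lower barrier is named where the two lie within 1.0 kcal/mol; the energies at both levels rest on the geometries optimised at B3LYP-D3(BJ)/def2-SVP.

For the 3-chlorophenyl member the barrier at B3LYP-D3(BJ)/def2-SVP is 17.2 kcal/mol, for the 2-chlorophenyl member it is 16.4 kcal/mol; the gap, 0.8 kcal/mol, is too close to call.

At B3LYP-D3(BJ)/def2-TZVP the calculation gives 25.5 kcal/mol for the 3-chlorophenyl member and 24.4 kcal/mol for the 2-chlorophenyl member, a gap of 1.1 kcal/mol with the 2-chlorophenyl member as the lower.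

The barriers move by +8.3 kcal/mol for the 3-chlorophenyl member and by +8.0 kcal/mol for the 2-chlorophenyl member between B3LYP-D3(BJ)/def2-SVP and B3LYP-D3(BJ)/def2-TZVP; taken as the 2-chlorophenyl member's barrier less the 3-chlorophenyl member's, the gap is -0.8 kcal/mol at B3LYP-D3(BJ)/def2-SVP and -1.1 kcal/mol at B3LYP-D3(BJ)/def2-TZVP, a move of 0.3 kcal/mol.

With 87 pairs of 71 reactions of this class counted, the median size of a barrier's move is 7.9 kcal/mol, that of a gap's move 0.3 kcal/mol; 0.8 kcal/mol or less is the move of eight gaps in ten; the order that is called at B3LYP-D3(BJ)/def2-SVP, in 39 pairs, stands at B3LYP-D3(BJ)/def2-TZVP in 34, is turned round in 1 and is too close to call in 4; this pair is one of those counted.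

With a further pair of the class in view, what the gap is at B3LYP-D3(BJ)/def2-SVP serves as the estimate at B3LYP-D3(BJ)/def2-TZVP, and eight of ten stay within 0.8 kcal/mol of that; a barrier by itself moves by 7.9 kcal/mol in the median, at least twice as far as a gap (0.3 kcal/mol); these numbers leave aside how near either level comes to the truth.

This pair's gap moves by 0.3 kcal/mol, within the allowance of 0.8 kcal/mol; at B3LYP-D3(BJ)/def2-SVP the two are too close to call; at B3LYP-D3(BJ)/def2-TZVP the 2-chlorophenyl member has the lower barrier.

How often such an estimate holds was counted on some computed cases of the class; for further cases it may hold less often.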